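What could the forecaster see, and what was hidden from it? It saw the open chain `C/[CH:1]=[CH:6]\N[CH:4]=[C:7]=O` and the bicyclic `C[C@@H:1]1[C:7](=O)[C@@H:4]2N[C@@H:6]21`, together with the list of bonds that change. It saw no energy, no length and no frequency.

The drawn structures say this much. C4-C6 forms and C1-C7 forms, so the four reacting carbon atoms close a ring of four. The nitrogen atom already joins C4 and C6, so it ends as the third member of a three-membered ring fused to the four-membered one. C1 bears the methyl group and C7 bears the oxygen atom.

Which of the two contacts would be made more readily? The forecaster reasoned that the nitrogen atom on C6 should make C1 the nucleophilic end of the alkene. It reasoned that C7 should be the electrophilic partner. The forecaster expected C1-C7 to stand at a partly formed length at the saddle point. It thought that C4-C6 would be the awkward closure, and it expected that bond to be still long there, close to the separation that the nitrogen tether would impose. On the height of the climb, the forecaster argued that the short tether and the need to pyramidalize nitrogen should push the cost above that of an ordinary addition of this kind. The forecaster judged that the saddle point should be central.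

What has to be known to test the geometry? The two forming distances at the saddle point. The calculation gives C4-C6 at 2.04 Å and C1-C7 at 1.85 Å at the transition state, and the same bonds end as C4-C6 at 1.52 Å at the product end of the path and C1-C7 at 1.56 Å. Is this stationary point a true saddle? The calculation finds a single imaginary frequency of 368i cm-1. Which stretch carries that motion? By the calculation, C1-C7 makes up 93% of the stretching of the two forming bonds in the imaginary mode.

A length alone does not tell how much bonding exists, so a second measure is needed; by bond order is meant the Wiberg bond order in the IAO basis, by charge the IAO charge, at B3LYP-D3(BJ)/def2-SVP. On that measure the calculation gives C4-C6 with a bond order of 0.26 at the transition state and C1-C7 with a bond order of 0.55. Translated into progress, C4-C6 has covered 28% of the way to its product bond order, while C1-C7 has covered 59% of the way to its product bond order. On the sequence, along the path C4-C6 lags behind C1-C7, and the path runs in one stage. For the position of the saddle point the calculation shows that the two forming bonds have made 44% of their change in bond order on average at the transition state.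

How high is the climb? A convention has to be fixed beforehand: energies are given in electronic energy at ωB97M-V/def2-TZVP//B3LYP-D3(BJ)/def2-SVP in the gas phase, unless something else is named, and a barrier is counted from the minimum at the reactant end of the path. The calculation then gives a barrier of 30.9 kcal/mol in electronic energy above the minimum at the reactant end of the path at ωB97M-V/def2-TZVP//B3LYP-D3(BJ)/def2-SVP in the gas phase. Across the whole step it gives a reaction energy of 1.0 kcal/mol in electronic energy between the minima at the two ends of the path at ωB97M-V/def2-TZVP//B3LYP-D3(BJ)/def2-SVP in the gas phase.

Now the guesses, one at a time. On the contact between the methyl-bearing carbon and the carbonyl carbon, the blind forecast of 1.95 Å for C1-C7 at the transition state came out 0.10 Å too long, which counts as a hit. On the closure across the nitrogen atom, the forecast of 2.35 Å for C4-C6 came out 0.31 Å too long. On the place of the saddle point along the path, the blind forecast that the transition state would be central holds: the saddle point is central. On the energy, the blind forecast of 34.0 kcal/mol for the barrier in electronic energy above the minimum at the reactant end of the path at ωB97M-V/def2-TZVP//B3LYP-D3(BJ)/def2-SVP in the gas phase came out 3.1 kcal/mol too high.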